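Which bonds have to be made and broken in `C/[N:2]=[C:8](\c1ccc(-c2ccc(Br)cc2)cc1)[N:6]=[N+:4]=[N-:1]>>C[n:2]1[c:8](-c2ccc(-c3ccc(Br)cc3)cc2)[n:6][n:4][n:1]1`? As drawn, from left to right, this step is an azide-tetrazole ring closure. Look at the two ends of the chain that runs from N2 to N1, and you have the answer: N2-N1 is the one bond that forms, and no bond between two of these atoms is lost outright. What do you have at the start? You have an open-chain molecule, with no ring among the reacting atoms. N2 carries a methyl group and is joined to C8 by a double bond. C8 holds N2, it holds N6, and it holds a phenyl ring whose para position bears a second phenyl ring, that one with a bromine para to the link between the two rings. N6, N4 and N1 make up an azide group: N4 carries the formal positive charge and N1, the terminal atom, the formal negative one. What does the new bond do to the drawing? N2-N1 closes a five-membered ring of N2, C8, N6, N4 and N1, a tetrazole, and the formal charges are gone. In a drawing of that ring with localised bonds, C8-N6 rises to a double bond, and N2-C8 and N6-N4 each drop to a single bond. The new ring carries the methyl group on N2 and the bromobiphenyl group on C8. The geometries come from B3LYP-D3(BJ)/def2-SVP; the barriers, electronic energies in the gas phase, count from the reactant at its lowest located minimum. Between M06-2X/def2-TZVP and ωB97M-V/def2-TZVP this step's barrier moves by -3.0 kcal/mol: from 16.8 kcal/mol to 13.8 kcal/mol. Its class, 430 steps computed alike, has a median of -3.4 kcal/mol for that change, with eight of ten from -3.6 kcal/mol to -2.9 kcal/mol: this step lies inside that span. What carries over to a next step computed alike is the barrier at M06-2X/def2-TZVP plus the class's median, with an allowance of 0.5 kcal/mol, as an estimate of the barrier at ωB97M-V/def2-TZVP: the sum lay that near in eight of ten or more of the steps counted. If nothing is added, this step's barrier at M06-2X/def2-TZVP is 3.0 kcal/mol off the one at ωB97M-V/def2-TZVP; with the median added the sum reads 13.4 kcal/mol and misses by 0.4 kcal/mol: within the allowance. The 430 steps counted include this step.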